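In `[N-:5]=[N+:8]=[O:1].CC(=O)OCC[C:4]#[CH:9]>>CC(=O)OCC[c:4]1[o:1][n:8][n:5][cH:9]1`, the alkyne carbon C4 carries a chain of two methylene groups that ends in an acetate ester, and the alkyne carbon C9 carries one hydrogen. As drawn, from left to right, this step is a 1,3-dipolar cycloaddition of nitrous oxide to an alkyne.

What does the other molecule bring to the alkyne? In `[N-:5]=[N+:8]=[O:1]`, three atoms stand in a chain, O1, N8 and N5. The central N8 has a formal positive charge, the terminal N5 a formal negative charge, and O1 no formal charge.

Which atoms become bonded? Two bonds form: O1-C4 joins the oxygen end to the alkyne carbon with the chain, and N5-C9 joins the nitrogen end to the alkyne carbon with the hydrogen. Of the two orientations open to this addition, the drawing takes the one that puts O1 on the carbon bearing the chain.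

What does the product look like? In `CC(=O)OCC[c:4]1[cH:9][n:5][n:8][o:1]1`, a ring of five atoms runs C4, O1, N8, N5, C9 and back to C4. The alkyne's two carbons are neighbours in that ring, and the drawing has no formal charge on N8 or N5.

Barriers are heights above the separated molecules; every barrier here is an electronic energy at B3LYP-D3(BJ)/def2-SVP; no structure was relaxed in a solvent model: each such model acts on the gas-phase geometries as they are.

This step's barrier is 22.5 kcal/mol in the gas phase and 23.9 kcal/mol in a conductor-like polarizable continuum model of acetonitrile; that makes a shift of +1.4 kcal/mol.

In the class as counted, 99 steps, this change of medium moves the barrier by +1.7 kcal/mol in the median; +1.3 kcal/mol to +2.3 kcal/mol covers eight of ten steps; this step is one of the counted; it lies within that span.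

For a further step that belongs to this class, the estimate of the barrier in the conductor-like model of acetonitrile is the value in the gas phase plus 1.7 kcal/mol; that estimate has a margin of 0.6 kcal/mol, the farthest that the span runs from its median; no error of a continuum model is in that margin, only the spread of the shift.

With this step's own numbers the rule reads 22.5 kcal/mol plus 1.7 kcal/mol, or 24.2 kcal/mol; the barrier computed in the conductor-like model of acetonitrile is 23.9 kcal/mol; the gap, 0.3 kcal/mol, lies inside the margin; the barrier in the gas phase, left as it is, lies 1.4 kcal/mol from the value computed in the conductor-like model of acetonitrile.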